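Two bonds have to be made in `C[C-:4](C)[N+:7]#[CH:2].C[C:6](C)=[N:5]CC#N>>C[C:4]1(C)[N:7]=[CH:2][C:6](C)(C)[N:5]1CC#N`: C2-C6 and C4-N5. C2 carries one hydrogen, while C4 carries two methyl groups and a formal negative charge, and N7 bears a formal positive charge. On the other partner, C6 carries two methyl groups and N5 carries the cyanomethyl group. The double bond C6-N5 drops to a single bond, the triple bond C2-N7 drops to a double bond, and no bond is drawn as breaking. The product `CC1(C)C=NC(C)(C)N1CC#N` holds a five-membered ring.

The step drawn here, read from left to right, is a 1,3-dipolar cycloaddition of a nitrile ylide to an imine.

How high is the barrier of this step? And which number is meant by that word, with which kind of energy and which zero?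

The plainest kind of energy comes first. What follows is electronic energy at ωB97M-V/def2-TZVP on geometries from B3LYP-D3(BJ)/def2-SVP in the gas phase, with each barrier counted from the separated molecules, wherever nothing else is named. For this saddle point the calculation gives a barrier that comes to 2.7 kcal/mol in electronic energy above the separated molecules at ωB97M-V/def2-TZVP//B3LYP-D3(BJ)/def2-SVP in the gas phase.

What happens to that figure as each further term enters the energy? Vibrations at their lowest level come in at once, and the computed result is a barrier that comes to 4.5 kcal/mol in electronic energy with zero-point energy above the separated molecules at ωB97M-V/def2-TZVP//B3LYP-D3(BJ)/def2-SVP in the gas phase.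

The enthalpy of activation is the difference in enthalpy between the transition state and the reactants. For this step, the next entry is a barrier that comes to 3.7 kcal/mol in enthalpy above the separated molecules at ωB97M-V/def2-TZVP//B3LYP-D3(BJ)/def2-SVP in the gas phase.

Free energy is the next kind to place, and here the step has a barrier that comes to 18.5 kcal/mol in free energy (harmonic, 1 atm) above the separated molecules at ωB97M-V/def2-TZVP//B3LYP-D3(BJ)/def2-SVP in the gas phase. A separate treatment of the low modes brings a barrier that comes to 18.6 kcal/mol in free energy (low modes after Grimme, 1 atm) above the separated molecules at ωB97M-V/def2-TZVP//B3LYP-D3(BJ)/def2-SVP in the gas phase.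

The standard state is the remaining choice. The harmonic treatment then gives a barrier that comes to 16.6 kcal/mol in free energy (harmonic, 1 M) above the separated molecules at ωB97M-V/def2-TZVP//B3LYP-D3(BJ)/def2-SVP in the gas phase. With the low modes treated separately, the step has a barrier that comes to 16.7 kcal/mol in free energy (low modes after Grimme, 1 M) above the separated molecules at ωB97M-V/def2-TZVP//B3LYP-D3(BJ)/def2-SVP in the gas phase.

From where is the barrier counted? The two partners can start apart, or they can start from the complex that they form. How far apart do these two zeros lie? Counted from the complex of the two partners the barrier in electronic energy at B3LYP-D3(BJ)/def2-SVP in the gas phase is 10.1 kcal/mol higher than counted from the separated molecules. One caution: in a basis of this size each partner borrows the other's basis functions once the two are close, which lowers the complex and the transition state by a few kcal/mol against the separated molecules (basis-set superposition). The choice of zero now has to be applied to the main figures.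

Taken from the complex, the saddle point presents a barrier that comes to 10.4 kcal/mol in electronic energy above the complex of the two partners at ωB97M-V/def2-TZVP//B3LYP-D3(BJ)/def2-SVP in the gas phase. The same zero in the final kind of energy gives a barrier that comes to 12.7 kcal/mol in free energy (low modes after Grimme, 1 M) above the complex of the two partners at ωB97M-V/def2-TZVP//B3LYP-D3(BJ)/def2-SVP in the gas phase.

Where does the step lead?

The path has a reaction energy of -50.6 kcal/mol in electronic energy between the minima at the two ends of the path at B3LYP-D3(BJ)/def2-SVP in the gas phase.

It also has a reaction energy of -57.3 kcal/mol in electronic energy between the minima at the two ends of the path at ωB97M-V/def2-TZVP//B3LYP-D3(BJ)/def2-SVP in the gas phase.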